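Bonds to make and break, by label, in `C[C-:7](C#N)[NH+:3]=[CH2:8].C[CH3:9]>>C[CH:7](C#N)[NH:3][CH2:8][CH2:9]C`: C8-C9 and C7-H9 to make, C9-H9 to break. Sorted by what happens to the bonds, this step stands with steps that start from two molecules, from a public data set, recomputed at one level, in which likewise a carbon-carbon bond forms, a carbon-hydrogen bond forms, a carbon-hydrogen bond breaks and a carbon-nitrogen double bond becomes a single bond. Membership goes by the changing bonds and by which of them share an atom, not by what else the molecules bear; the largest member has 9 non-hydrogen atoms.

The first molecule, `[CH2:8]=[NH+:3][C-:7](C)C#N`, has a chain of three heavy atoms, C8, N3 and C7, with a formal charge on two of them. C8 is a methylene end, joined by a double bond to N3. N3 bears one hydrogen and the formal plus charge. Its other neighbour, C7, bears the formal minus charge, a methyl group and a cyano group. The second molecule, `C[CH3:9]`, is ethane: two methyl groups joined by a single bond, with no charge anywhere. C9 is one of its two carbons, and H9 is one of the three hydrogens on C9. C9 has a methyl group as its one carbon neighbour.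

Four changes make up the step. C9-H9 breaks, C7-H9 forms, C8-C9 forms and C8-N3 drops to a single bond. The product, `C[CH2:9][CH2:8][NH:3][CH:7](C)C#N`, is a neutral secondary amine with no formal charge on N3 or C7. The new bond C8-C9 gives N3 a propyl chain, and C7 now bears the former H9 beside its methyl group, its cyano group and N3.

Measured from the separated molecules, the two barriers share one level, B3LYP-D3(BJ)/def2-SVP, which also gave geometries and harmonic frequencies; each gas counts as ideal, 1 atm, 298.15 K; in this class two molecules meet at the saddle point. To the electronic barrier are added the changes in zero-point energy and thermal enthalpy and the entropy term, which is minus the temperature times the change in entropy. The electronic barrier of this step, 43.3 kcal/mol, becomes 51.8 kcal/mol in free energy: the correction amounts to +8.5 kcal/mol. Two molecules become one unit at the saddle point, so free motion turns into vibration: the entropy term alone comes to +10.5 kcal/mol. Counted over 47 of the class's steps, the correction has a median of +9.7 kcal/mol; the middle four fifths reach from +8.0 kcal/mol to +11.7 kcal/mol; the step told here lies inside that range. On a further step of the class add 9.7 kcal/mol to the electronic barrier and keep a margin of 2.0 kcal/mol: that held in at least four of five counted steps. The rule's answer for this step is 53.0 kcal/mol, the calculated barrier 51.8 kcal/mol; they part by 1.2 kcal/mol: inside the margin.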